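On seeing the structures, the forecaster thought of the carbonyl oxygen and of the methyl groups on the tert-butyl carbon. The step as drawn is `n1c(N([C:3]([O:9][C:6](C)(C)[CH3:2])=[O:1])[C@@H]2c3ccc(OC)c(OC)c3C(O2)=O)scc1-c1ccc(OC)cc1>>c1c(ccc(-c2csc(N([C:3](=[O:9])[OH:1])[C@@H]3c4c(C(=O)O3)c(c(cc4)OC)OC)n2)c1)OC.C[C:6](C)=[CH2:2]`. The drawing shows a loss of isobutene from a tert-butyl carbamate. The nitrogen of the reactant is bonded to the thiazole ring, to a ring carbon of the lactone and to the carbamate carbon C3. C3 bears the carbonyl oxygen O1 and the oxygen O9, and O9 is bonded to the tert-butyl carbon C6. H2 sits on C2, one of the methyl carbons on C6. Between the drawings O1-H2 forms, O9-C6 breaks and C2-H2 breaks. C3-O1 becomes a single bond, C3-O9 becomes double, and C6-C2 rises to a double bond in isobutene.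

The forecaster pictured O1 reaching over to take H2 from the methyl group. It reasoned that the tertiary carbon C6 would carry positive charge well. The forecaster expected O9-C6 to stretch far beyond the progress of the proton. The transition state should look like a tight ion pair, with a tert-butyl cation held against a carbamate anion. O9-C6 should then be very long, beyond what a primary or secondary alkyl ester would show. It expected H2 to sit somewhat nearer O1 than C2 because O1 should be a much stronger base toward an acidified methyl hydrogen.

For simple tert-butyl esters and carbamates the forecaster reasoned that nothing in the gas phase would stabilize the charge separation. It thought that the thiazole ring and the lactone-bearing carbon would withdraw electron density and make the departing carbamate a better leaving group. It judged that they would also reduce the basicity of O1 somewhat. The forecaster concluded that the leaving-group effect should win modestly and put the barrier slightly below that of a plain tert-butyl carbamate.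

Energies and coordinates were taken from a neural network potential named OrbMol v2. The potential was built to copy ωB97M-V/def2-TZVPD. Each electronic energy includes a correction from a small network trained on related steps at the potential's target DFT level. Barriers count from the minimum at the start of the path, in gas-phase electronic energy. The step as a whole comes with a reaction energy of 9.6 kcal/mol between the two end minima, the products staying together as one complex. For the transition state the computation finds an activation barrier of 38.0 kcal/mol. The blind guess of 37.5 kcal/mol for the barrier lies 0.5 kcal/mol under the calculated value. One initial conformer lies behind the barrier.

How far have the bonds changed at the saddle point? The bond orders are Wiberg's, by GFN2-xTB. The two bonds that break show an O9-C6 bond order of 0.15 at the saddle and a C2-H2 bond order of 0.57. On the forming side stands an O1-H2 bond order of 0.23. Around the carbamate carbon the structure has a C3-O1 bond order of 1.39 and a C3-O9 bond order of 1.46. The two alkene carbons come with a C6-C2 bond order of 1.36.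

Now the lengths, beginning with the tert-butyl carbon. The optimised structures give O9-C6 at 1.47 Å at the path's reactant end and O9-C6 at 2.27 Å at the saddle point. The forecast of 2.40 Å for O9-C6 is 0.13 Å longer than the calculated value.

Now the proton. The reactant has C2-H2 at 1.09 Å at the reactant end of the path, and the product has O1-H2 of length 0.98 Å at the path's product end. The saddle point has a C2-H2 separation of 1.23 Å at the saddle and O1-H2 at 1.46 Å at the saddle. The expectation that H2 would sit nearer O1 than C2 did not hold. The guess of 1.30 Å for O1-H2 is 0.16 Å shorter than the calculated value. Zero-point energy is missing from the electronic energies, while a hydrogen moves in this step.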